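`C[O:4][C:2]Cl.CC(C)[SiH:3](C)C`

I have to make C2-Si3 and C2-H3 and break Si3-H3, and all three bonds stand in this drawing: `C[O:4][C:2]Cl.CC(C)[SiH:3](C)C>>CC(C)[Si:3](C)(C)[C@@H:2](Cl)[O:4]C`. The step drawn here, read from left to right, is an insertion of a singlet carbene into the Si-H bond of a hydrosilane. I start with the left side. In `C[O:4][C:2]Cl`, C2 is the carbene carbon. It has two neighbours, the chlorine and O4, and O4 also carries a methyl group. In `CC(C)[SiH:3](C)C`, Si3 has four neighbours: H3, an isopropyl group and two methyl groups. H3 is the one hydrogen on Si3. The partners are neutral, with no formal charge drawn on either.

Now the right side. In `C[O:4][C@H:2](Cl)[Si:3](C)(C)C(C)C`, C2 has four neighbours: the chlorine, O4, Si3 and the former H3. So C2 takes both new bonds. H3 is bonded on both sides of the arrow: to Si3 on the left, to C2 on the right. Si3 gives up H3 and takes C2 in its place, so its count of neighbours stays at four. The isopropyl group and the two methyl groups stay where they are. C2 now bears four different groups, and the drawing gives it a fixed handedness.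

The drawing stops there. What it leaves open needs numbers, and I pin down the terms for them. Here the level is B3LYP-D3(BJ)/def2-SVP in the gas phase, energies are told in electronic energy and a barrier is measured from the complex of the two partners, save where something else is named. The bond orders are of Wiberg's kind, in the IAO basis and the charges are IAO charges.

What do C2-Si3, C2-H3 and Si3-H3 measure partway along? Once 51% of the stretch of the path in which the bonds change lies behind, the electronic energy at B3LYP-D3(BJ)/def2-SVP in the gas phase has come to 10.6 kcal/mol above the complex of the two partners; C2-Si3 measures 2.35 Å (bond order 0.29), C2-H3 measures 1.93 Å (0.19), Si3-H3 measures 1.53 Å (0.71).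

Where does the transition state lie? The transition state lies at 66% of the stretch of the path in which the bonds change.

How high does it stand? The calculation finds a barrier that comes to 11.8 kcal/mol above the complex of the two partners, in electronic energy at B3LYP-D3(BJ)/def2-SVP in the gas phase. Beside it stands a barrier that comes to 12.2 kcal/mol above the complex of the two partners, in electronic energy at ωB97M-V/def2-TZVP//B3LYP-D3(BJ)/def2-SVP in the gas phase.

How far have the three bonds come at the transition state? At the transition state the three forming and breaking bonds stand, on average, at 41% of their change in bond order; under 40% counts as early and over 60% as late, so it is central; the per cent of the stretch measures something else, the place on the way. The path runs in one stage.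

I turn to H3 and check Si3-H3 against C2-H3. Once 98% of the stretch of the path in which the bonds change lies behind, the electronic energy at B3LYP-D3(BJ)/def2-SVP in the gas phase has come to 16.0 kcal/mol below the complex of the two partners; C2-Si3 measures 1.99 Å (bond order 0.75), C2-H3 measures 1.14 Å (0.89), Si3-H3 measures 2.08 Å (0.05).

At 98% of that stretch the path is not yet at its end: the energy there lies 44.3 kcal/mol above the minimum at the product end of the path. The step carries a -60.3 kcal/mol reaction energy between the minima at the two ends of the path, in electronic energy at B3LYP-D3(BJ)/def2-SVP in the gas phase.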